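A: The forecaster could see the structures, the bonds that change and the question, and it saw no number of the calculation. The step as drawn is `[C@H]1(O[C@@H]2O[C@H](CO)[C@@H](O)[C@@H]([C@H]2O)O)[C@@H]2[C@](O)(C)C[C@H]([C@@H]2C=CO1)OC(CC[c:3]1[cH:4][c:10]([cH:8][cH:13][n:2]1)[O:11][CH2:5][CH:7]=[CH2:6])=O>>[C@H]1([C@H](O[C@H]([C@@H]([C@H]1O)O)O[C@H]1[C@@H]2[C@@](C[C@@H](OC(=O)CC[C:3]3[C@@H:4]([C:10]([CH:8]=[CH:13][N:2]=3)=[O:11])[CH2:6][CH:7]=[CH2:5])[C@@H]2C=CO1)(C)O)CO)O`.

B: What differs between the two drawings?

A: C6-C4 forms and C5-O11 breaks. In the reactant O11 joins ring carbon C10 to the allyl chain through C5, and C6 is the terminal alkene carbon. In the product C10 carries a carbonyl oxygen, C4 bears a hydrogen and the allyl chain, the allyl double bond has moved from C6-C7 to C5-C7, and N2 is double-bonded to C3. The chain on C3 with its ester group is the same on both sides. As drawn, the step is a Claisen rearrangement of an allyl aryl ether.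

B: What did the forecaster make of the barrier?

A: The forecaster reasoned that the barrier would have to pay for losing the aromatic ring. It thought the ring nitrogen would give the ether oxygen a somewhat better leaving character. It also thought the same nitrogen would make C4 a less nucleophilic carbon. The forecaster expected the alkyl chain on C3 to add a small penalty and to offer slight help to the developing imine. It concluded that these effects would roughly cancel or raise the barrier slightly.

B: And the two distances at the transition state?

A: The forecaster expected C5-O11 to be substantially stretched. It reasoned that C6-C4 should remain the longer distance, because forming a bond at an aromatic carbon should be harder and the ring should resist pyramidalizing at C4.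

B: Now the calculation. What is the barrier?

A: Geometries and energies come from a neural network potential, OrbMol v2. The zero is the path's first minimum, in gas-phase electronic energy. This step has a barrier of 36.2 kcal/mol. The blind forecast of 39.0 kcal/mol for the barrier came out 2.8 kcal/mol too high. A single initial conformer underlies the barrier.

B: How do the two sides compare?

A: This step carries a 6.8 kcal/mol reaction energy from start to end of the path.

B: What do the bonds look like at the transition state?

A: Bond orders are Wiberg values, taken from GFN2-xTB. The two bonds drawn as changing stand at a bond order of 0.33 for C6-C4 at the saddle and a bond order of 0.33 for C5-O11. The ring bonds on either side of C4 show a bond order of 1.22 for C10-C4 and a bond order of 1.23 for C3-C4. The bond between the ring and its oxygen has a bond order of 1.39 for O11-C10. Within the allyl chain there is a bond order of 1.47 for C7-C5 and a bond order of 1.47 for C6-C7. The ring bonds around N2 and C13 show a bond order of 1.59 for C8-C13, a bond order of 1.29 for C13-N2 and a bond order of 1.54 for N2-C3.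

B: Take the new bond in ångströms.

A: The product has a C6-C4 separation of 1.56 Å at the path's product end, and the saddle point shows C6-C4 at 2.19 Å at the saddle point. The guess of 2.35 Å for C6-C4 ended up 0.16 Å too long.

B: And the bond that breaks?

A: The reactant has C5-O11 at 1.43 Å at the reactant end of the path, and the saddle point shows C5-O11 measuring 2.06 Å in the transition state. The forecast of 2.10 Å for C5-O11 ended up 0.04 Å too long. The potential stands in for ωB97M-V in def2-TZVPD. To agree with DFT on like steps, the energy of the saddle point was lowered by three tenths of a kcal/mol. Not drawn is a hydrogen bond at all three points, from a hydroxyl hydrogen to O11.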